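`C/[N:6]=[N+:3](\C)[N-:7]C(=O)C(F)F.CO[C:1]#[CH:2]`

N6-C2 and N7-C1 are the two bonds to be made in `C/[N:6]=[N+:3](\C)[N-:7]C(=O)C(F)F.CO[C:1]#[CH:2]>>CO[C:1]1=[CH:2][N:6](C)[N:3](C)[N:7]1C(=O)C(F)F`. No bond is lost outright in the drawing. N6-N3 drops to a single bond, and C2-C1, drawn triple on the left, is drawn double on the right.

Take the left partner, `C/[N:6]=[N+:3](\C)[N-:7]C(=O)C(F)F`, atom by atom. Three nitrogens stand in a chain, N6, N3 and N7, with N3 in the middle. N3 carries the formal positive charge and N7 the formal negative charge. N6 and N3 each hold a methyl group. N7 holds an acyl group, whose carbonyl carbon is joined to a carbon with two fluorines and one hydrogen.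

The other partner, `[CH:2]#[C:1]OC`, has its triple bond at the end of the molecule. C1 holds the methoxy group and C2 holds the hydrogen. The two ends of the nitrogen chain meet the two alkyne carbons: N6 goes to C2 and N7 goes to C1. In `CO[C:1]1=[CH:2][N:6](C)[N:3](C)[N:7]1C(=O)C(F)F` a ring of five atoms stands closed, C1, C2, N6, N3 and N7, and the drawing carries no formal charges.

The step drawn here, read from left to right, is a 1,3-dipolar cycloaddition of an azimine to an alkyne.

Two conventions are needed for the path. Energies are given in electronic energy at B3LYP-D3(BJ)/def2-SVP in the gas phase, unless something else is named, and a barrier is counted from the complex of the two partners. The bond orders are of Wiberg's kind, in the IAO basis and the charges are IAO charges.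

The atoms to look at are N6 with C2, and N7 with C1. In the calculation, at 3% of the stretch of the path in which the bonds change the electronic energy at B3LYP-D3(BJ)/def2-SVP in the gas phase is 7.5 kcal/mol above the complex of the two partners, with N6-C2 at 2.49 Å (bond order 0.08), N7-C1 at 2.78 Å (0.04).

Where does the transition state lie? The transition state comes at 35% of the stretch of the path in which the bonds change.

How far have the bond changes come there? Judged by how far the bond changes have come at the transition state, 28% on average (under 40% early, over 60% late), the transition state is early; the per cent of the stretch says where it lies on the way, which is another measure.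

How high does the energy stand at the transition state? The calculation gives a barrier of 13.8 kcal/mol in electronic energy above the complex of the two partners at B3LYP-D3(BJ)/def2-SVP in the gas phase. Beside it stands a barrier of 18.9 kcal/mol in electronic energy above the complex of the two partners at ωB97M-V/def2-TZVP//B3LYP-D3(BJ)/def2-SVP in the gas phase.

Along the path the bonds change in one stage.

N3 stands between N6 and N7, and the same atom pairs are the ones to look at next. On the computed path, at 51% of the stretch of the path in which the bonds change the electronic energy at B3LYP-D3(BJ)/def2-SVP in the gas phase is 9.1 kcal/mol above the complex of the two partners, with N6-C2 at 1.81 Å (bond order 0.66), N7-C1 at 2.25 Å (0.36). At 51% of that stretch the path is not yet at its end: the energy there lies 60.6 kcal/mol above the minimum at the product end of the path. The step comes with a -51.5 kcal/mol reaction energy in electronic energy between the minima at the two ends of the path at B3LYP-D3(BJ)/def2-SVP in the gas phase.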